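The bonds to make and break come straight off the labels in `CC(C)/[CH:5]=[S+:1]/[O-:3].C[C:4](C)=[CH:8]OC(F)(F)F>>CC(C)[C@@H:5]1[S:1][O:3][C:4](C)(C)[C@@H:8]1OC(F)(F)F`. C5-C8 and O3-C4 are the two new bonds. C5-S1 drops to a single bond, and C8-C4 drops to a single bond. No bond breaks outright, and no atom leaves.

As drawn, from left to right, this step is a 1,3-dipolar cycloaddition of a sulfine (a thiocarbonyl oxide) to an alkene.

Reading the drawing atom by atom: C5 carries an isopropyl group and one hydrogen and is joined to S1, which is joined to O3. S1 has the formal positive charge and O3 the formal negative one. On the other molecule, C4 carries two methyl groups, and C8 carries one hydrogen and the trifluoromethoxy group. In the product, C5, S1, O3, C4 and C8 make a closed five-membered ring with no formal charges left, drawn with defined configurations at C5 and C8. At the saddle point the reacting atoms form a ring of five atoms, and the shape is endo.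

The saddle point and the minima on both sides were optimised at B3LYP-D3(BJ)/def2-SVP. Every other level here is a single point on those geometries. So the open questions are these. How high is the barrier at the geometry's own level? What do the other three levels give? In which direction, and by how much, does each of them sit away from the geometry's own number?

Convention for these notes: the level is B3LYP-D3(BJ)/def2-SVP in the gas phase and the energies are given in electronic energy, unless something else is named; a barrier is counted from the separated molecules. The geometry's own level has a 6.6 kcal/mol barrier in electronic energy above the separated molecules at B3LYP-D3(BJ)/def2-SVP in the gas phase. Basis sets come next, on the same functional. One single point brings a 7.4 kcal/mol barrier in electronic energy above the separated molecules at B3LYP-D3(BJ)/6-31G(d)//B3LYP-D3(BJ)/def2-SVP in the gas phase. A second brings a 16.8 kcal/mol barrier in electronic energy above the separated molecules at B3LYP-D3(BJ)/def2-TZVP//B3LYP-D3(BJ)/def2-SVP in the gas phase. Then a different functional, back on the basis set of the geometry's own level, which brings an 11.6 kcal/mol barrier in electronic energy above the separated molecules at ωB97X-D/def2-SVP//B3LYP-D3(BJ)/def2-SVP in the gas phase.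

Now the whole step, from the separate molecules to the ring, in the same order of levels. The geometry's own level has a reaction energy of -44.8 kcal/mol in electronic energy between the separate, relaxed molecules of the two sides at B3LYP-D3(BJ)/def2-SVP in the gas phase. Next stands a reaction energy of -42.9 kcal/mol in electronic energy between the separate, relaxed molecules of the two sides at B3LYP-D3(BJ)/6-31G(d)//B3LYP-D3(BJ)/def2-SVP in the gas phase. Then comes a reaction energy of -25.2 kcal/mol in electronic energy between the separate, relaxed molecules of the two sides at B3LYP-D3(BJ)/def2-TZVP//B3LYP-D3(BJ)/def2-SVP in the gas phase. The last entry is a reaction energy of -50.2 kcal/mol in electronic energy between the separate, relaxed molecules of the two sides at ωB97X-D/def2-SVP//B3LYP-D3(BJ)/def2-SVP in the gas phase.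

Back to the barrier, for the shifts against the geometry's own level, again in that order. For the opening single point, in electronic energy in the gas phase, the change from B3LYP-D3(BJ)/def2-SVP to B3LYP-D3(BJ)/6-31G(d)//B3LYP-D3(BJ)/def2-SVP moves the barrier, counted from the separated molecules, by 0.8 kcal/mol, which counts as about the same. For the next one, in electronic energy in the gas phase, the change from B3LYP-D3(BJ)/def2-SVP to B3LYP-D3(BJ)/def2-TZVP//B3LYP-D3(BJ)/def2-SVP raises the barrier, counted from the separated molecules, by 10.2 kcal/mol. And for the change of functional, in electronic energy in the gas phase, the change from B3LYP-D3(BJ)/def2-SVP to ωB97X-D/def2-SVP//B3LYP-D3(BJ)/def2-SVP raises the barrier, counted from the separated molecules, by 5.0 kcal/mol. Outside that comparison, ωB97M-V/def2-TZVP, which benchmarks usually find more accurate, gives this step a barrier of 17.8 kcal/mol and a reaction energy of -36.7 kcal/mol on the same geometries.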